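`COc1ccc([C:8]#[N+:9][N-:7]/[C:3](OC)=[N:1]/C)cc1`

A: Start with the groups. C8 carries a methoxyphenyl ring, N1 carries a methyl group, and C3, which stands between N1 and N7, carries a methoxy group. N9 bears the formal plus charge and N7 the formal minus charge. The step as drawn is `COc1ccc([C:8]#[N+:9][N-:7]/[C:3](OC)=[N:1]/C)cc1>>COc1ccc(-[c:8]2[n:1](C)[c:3](OC)[n:7][n:9]2)cc1`.

B: What are we looking at, then?

A: The step drawn here, read from left to right, is a ring closure of an N-imidoyl nitrile imine to a 4H-1,2,4-triazole.

B: Which bonds have to change?

A: One bond forms, C8-N1, and nothing breaks as drawn. The product holds a five-membered ring. C3-N1 drops to a single bond and N7-C3 rises to a double bond. C8-N9 is drawn triple on the left and as a ring bond on the right. The methyl group stays on N1 and the methoxy group stays on C3, while N7 and N9 end up as ring atoms with no substituent. The formal charges are gone in the product.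

B: That leaves several things open. Is there an intermediate on the way? How close are C8 and N1 at the transition state? Does the new bond get going ahead of the changes in the other bonds? What happens to the charges on the two atoms of the new bond?

A: Take the path itself: the path has a single stage. The saddle point shows a C8-N1 distance of 2.47 Å at the transition state, and the ring closes with a C8-N1 distance of 1.39 Å at the product end of the path.

B: How far has that bond come?

A: By bond order is meant the Wiberg bond order in the IAO basis, by charge the IAO charge, at B3LYP-D3(BJ)/def2-SVP. The optimised saddle point has C8-N1 with a bond order of 0.17 at the transition state. C8-N1 has covered 12% of the way to its product bond order.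

B: And the bonds around it?

A: In the same structure the calculation has C8-N9 with a bond order of 2.20, C3-N1 with a bond order of 1.64 and N7-C3 with a bond order of 1.15.

B: Where does that put the saddle point along the path?

A: This is an early transition state.

B: What do the two ends of the new bond do in terms of charge?

A: For C8 the calculation has 0.09 e on C8 at the reactant end of the path and 0.16 e on C8 at the transition state. For N1 it has -0.42 e on N1 at the reactant end of the path and -0.40 e on N1 at the transition state.

B: Now the energies. How high is the pass?

A: Unless something else is named, an energy here is an electronic energy at ωB97M-V/def2-TZVP on geometries from B3LYP-D3(BJ)/def2-SVP in the gas phase and a barrier is counted from the minimum at the reactant end of the path. The climb comes out as a barrier of 4.5 kcal/mol above the minimum at the reactant end of the path, in electronic energy at ωB97M-V/def2-TZVP//B3LYP-D3(BJ)/def2-SVP in the gas phase.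

B: And where does the step end?

A: The triazole ring lies at a -57.6 kcal/mol reaction energy between the minima at the two ends of the path, in electronic energy at ωB97M-V/def2-TZVP//B3LYP-D3(BJ)/def2-SVP in the gas phase.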